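`O=[C:8]=[CH:6]Cl.C[C:4](C)=[C:2]=O`

A chlorine atom and a hydrogen sit on C6, and two methyl groups sit on C4, in the reaction `O=[C:8]=[CH:6]Cl.C[C:4](C)=[C:2]=O>>C[C:4]1(C)[C:8](=O)[C@@H:6](Cl)[C:2]1=O`. As drawn, from left to right, this step is a [2+2] cycloaddition of two ketenes to a cyclobutane-1,3-dione. The chlorine-bearing molecule is chloroketene, in which the central ketene carbon C8 is double-bonded to oxygen and to C6. Its partner is dimethylketene, in which the central ketene carbon C2 is double-bonded to oxygen and to C4. Two bonds form, C6-C2 and C8-C4, and each joins the terminal carbon of one ketene to the central carbon of the other. C6-C8 drops to a single bond, and C4-C2 drops to a single bond. C8 and C2 become the two ketone carbons, opposite one another across the ring. C6 is drawn with a stereo mark in the product, but it is not a stereocentre, since only the atom labels tell its ring neighbours apart. Every barrier here is an electronic energy at B3LYP-D3(BJ)/def2-SVP; a solvent model enters by single points alone, on the geometries optimised in the gas phase; barriers are heights above the separated molecules. From the gas phase to a conductor-like polarizable continuum model of toluene this step's barrier goes from 18.0 kcal/mol to 16.0 kcal/mol: a change of -2.0 kcal/mol. Looking at all 51 counted steps of this class, this change of medium moves the barrier by -2.5 kcal/mol in the median; -3.5 kcal/mol to -1.7 kcal/mol covers eight of ten steps; this step, itself counted, lies within that span. With a further step of the class in view, the barrier in the gas phase less 2.5 kcal/mol serves as the estimate of the one in the conductor-like model of toluene, in most cases within 1.0 kcal/mol (so far does the span reach from its median); the margin is as wide as the shift scatters in the class and says nothing of a model's accuracy. This step's barrier by the rule is 18.0 kcal/mol less 2.5 kcal/mol, which is 15.5 kcal/mol; the barrier computed in the conductor-like model of toluene is 16.0 kcal/mol, a distance of 0.5 kcal/mol, inside the margin; without the 2.5 kcal/mol of the rule the gap is 2.0 kcal/mol.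

How often such an estimate holds was counted on some computed cases of the class; for further cases it may hold less often.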